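What happens in `FC(F)(F)Oc1cc[n:3][c:8]([N:9]=[N+:1]=[N-:5])c1>>FC(F)(F)Oc1cc[n:3]2[n:5][n:1][n:9][c:8]2c1`, and how far does its barrier depend on the kind of calculation?

As drawn, from left to right, this step is an azide-tetrazole ring closure.

Only one bond has to be made, N3-N5, and the drawing has none to break. N3 is the ring nitrogen of the reactant `[N-:5]=[N+:1]=[N:9][c:8]1cc(OC(F)(F)F)cc[n:3]1`, whose six-membered ring holds five carbons and that one nitrogen. Its neighbour C8 carries the azide group, a chain of three nitrogens: N9 is bonded to C8, N1 in the middle bears the formal positive charge, and N5 at the free end bears the formal negative charge. The trifluoromethoxy group stands on the ring carbon opposite N3. In the product `FC(F)(F)Oc1cc[n:3]2[n:5][n:1][n:9][c:8]2c1`, the new N3-N5 bond closes a five-membered ring of N3, N5, N1, N9 and C8, which shares N3 and C8 with the six-membered ring. N3 now bears three ring bonds, N5 has N3 and N1 as its neighbours, the formal charges on N1 and N5 are gone, and C8-N9 gains double-bond character.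

On geometries from B3LYP-D3(BJ)/def2-SVP throughout: electronic energies in the gas phase, with barriers from the reactant at its lowest located minimum. 24.0 kcal/mol at M06-2X/def2-TZVP, 20.4 kcal/mol at ωB97M-V/def2-TZVP: this step's barrier moves by -3.6 kcal/mol between the two. In its class the 430 steps computed alike have a median move of -3.4 kcal/mol; eight of ten are found in the span from -3.6 kcal/mol to -2.9 kcal/mol: this step lies at the lower edge of that span. The ωB97M-V/def2-TZVP barrier of a next step computed alike is estimated from its M06-2X/def2-TZVP barrier by adding the class's median, and 0.5 kcal/mol is the allowance: eight of ten or more of the steps counted came within the allowance. This step's own barriers, 24.0 kcal/mol at M06-2X/def2-TZVP and 20.4 kcal/mol at ωB97M-V/def2-TZVP, differ by 3.6 kcal/mol; once the median is added the distance is 0.2 kcal/mol (the sum: 20.6 kcal/mol): within the allowance. This step is itself among the 430 steps counted.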